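Exam question: for the step `CC[C:9]1=[CH:2][CH2:7][S:4](=O)(=O)[CH2:5][CH:6]=[C:10]1C>>CC/[C:9]([CH:2]=[CH2:7])=[C:10](\C)[CH:6]=[CH2:5].O=[S:4]=O`, what happens to the bonds along the path, where does the transition state lie, and how high is the barrier?

Two bonds have to break, C7-S4 and C5-S4, and the drawing holds no bond that forms between atoms that were apart. The reactant is `CC[C:9]1=[CH:2][CH2:7][S:4](=O)(=O)[CH2:5][CH:6]=[C:10]1C`. Its ring has seven members: six carbon atoms and the sulfur atom S4, which carries two oxygen atoms. C9 bears an ethyl group and C10 a methyl group, and these two ring carbons are joined by a single bond as drawn. C9 is doubly bonded to C2, and C10 is doubly bonded to C6. C2 is bonded to the methylene carbon C7, C6 is bonded to the methylene carbon C5, and both methylene carbons are bonded to S4.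

On the other side of the arrow stand the open chain `CC/[C:9]([CH:2]=[CH2:7])=[C:10](\C)[CH:6]=[CH2:5]` and `O=[S:4]=O`. S4 leaves with both of its oxygen atoms and with neither of its carbon neighbours. Read along the chain, the carbon atoms run C7, C2, C9, C10, C6, C5, with the ethyl group still on C9 and the methyl group still on C10. C7 and C5 are now the two chain ends. In the drawing, C7-C2, C9-C10 and C6-C5 each rise to a double bond, while C2-C9 and C10-C6 each drop to a single bond.

As drawn, from left to right, this step is a cheletropic loss of sulfur dioxide from a 2,7-dihydrothiepine 1,1-dioxide to a hexa-1,3,5-triene whose middle double bond is cis along the chain. In the triene that forms, the chain runs cis through the middle double bond, so the two other groups on that bond, one of them a methyl group, stand cis to each other; whether the bond is labelled E or Z depends only on the priority ranks of its groups.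

The level is B3LYP-D3(BJ)/def2-SVP in the gas phase and the energies are given in electronic energy, unless something else is named; a barrier is counted from the minimum at the reactant end of the path. Bond orders are Wiberg bond orders in the IAO basis and charges are IAO charges.

Along the path from the reactant end, the bonds to look at are C7-S4 and C5-S4, both at S4. What lengths and bond orders do they have on the climb? 26% into the stretch of the path in which the bonds change, the electronic energy at B3LYP-D3(BJ)/def2-SVP in the gas phase stands at 16.7 kcal/mol above the minimum at the reactant end of the path; C7-S4 is 2.22 Å long (bond order 0.45), C5-S4 is 2.02 Å long (0.58).

Where does the transition state lie? The transition state is reached at 48% of the stretch of the path in which the bonds change.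

How high does it stand? The climb comes out as a 22.4 kcal/mol barrier above the minimum at the reactant end of the path, in electronic energy at B3LYP-D3(BJ)/def2-SVP in the gas phase. Beside it stands a 39.2 kcal/mol barrier above the minimum at the reactant end of the path, in electronic energy at ωB97M-V/def2-TZVP//B3LYP-D3(BJ)/def2-SVP in the gas phase.

How far have the two breaking bonds come there in bond order? The two breaking bonds have made 66% of their change in bond order at the transition state, on average: by that measure (under 40% early, over 60% late) it is late; where it lies on the way, in per cent of the stretch, is another measure. Along the path the bonds change in one stage.

C7 and C5 are the atoms to look at once more, each with its bond to S4. 50% into the stretch of the path in which the bonds change, the electronic energy at B3LYP-D3(BJ)/def2-SVP in the gas phase stands at 22.3 kcal/mol above the minimum at the reactant end of the path; C7-S4 is 2.51 Å long (bond order 0.19), C5-S4 is 2.32 Å long (0.28).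

The path goes on beyond the point at 50% of that stretch: the energy there is still 7.4 kcal/mol above the minimum at the product end of the path. The calculation gives a reaction energy between the minima at the two ends of the path, in electronic energy at B3LYP-D3(BJ)/def2-SVP in the gas phase that comes to 14.9 kcal/mol. With the geometries unchanged, a better level, ωB97M-V/def2-TZVP, gives this step a reaction energy of +24.6 kcal/mol.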